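What can the drawing alone vouch for? The step as drawn is `C/[N:6]=[C:8](\c1cccnc1)[N:3]=[N+:9]=[N-:4]>>C[n:6]1[c:8](-c2cccnc2)[n:3][n:9][n:4]1`. The step drawn here, read from left to right, is an azide-tetrazole ring closure.

Read the left side atom by atom. A methyl group sits on N6, and N6 is joined by a double bond to C8. C8 carries two further groups: a pyridine ring, bound through one of its carbons, and the azide chain, bound through N3. That chain runs N3, N9, N4, with the formal positive charge on N9 and the formal negative charge on the terminal N4. So the reacting atoms form an open chain, N6, C8, N3, N9, N4, with N6 and N4 at its ends.

Read the right side the same way. The methyl group is still on N6 and the pyridine ring still on C8. The product holds a five-membered ring of one carbon and four nitrogens. One bond is new: N6-N4 forms, and it closes that ring. No bond of the pyridine ring or the methyl group stands among the changes.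

The other changes need a definition: bond orders are Wiberg bond orders in the IAO basis and charges are IAO charges. In those terms C8-N3 goes up in order, while N6-C8 and N9-N4 go down.

What has to be known now? Three things stay open. How high is the climb? Where along the path does the transition state stand? In how many stages do the bonds change?

A height needs a stated zero: barriers are counted from the minimum at the reactant end of the path; unless something else is named they are given in electronic energy, in the gas phase, at B3LYP-D3(BJ)/def2-SVP.

Now to the path, starting from the reactant end. The pair to watch is N6 and N4, the two ends of the chain. 1% into the stretch of the path in which the bonds change, the electronic energy at B3LYP-D3(BJ)/def2-SVP in the gas phase stands at 9.9 kcal/mol above the minimum at the reactant end of the path; N6-N4 is 2.52 Å long (bond order 0.11).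

That gives one position and one energy. The top of the climb still has to be located. Where is it? The transition state comes at 32% of the stretch of the path in which the bonds change. How should that position be judged? Judged by how far the bond changes have come, the transition state is early. And how high is that saddle point? The calculation gives a barrier of 13.0 kcal/mol in electronic energy above the minimum at the reactant end of the path at B3LYP-D3(BJ)/def2-SVP in the gas phase, set beside a barrier of 13.8 kcal/mol in electronic energy above the minimum at the reactant end of the path at ωB97M-V/def2-TZVP//B3LYP-D3(BJ)/def2-SVP in the gas phase.

A sceptic still has to ask about the course of the changes. Do they run as a single event on this path, or do they come apart into stages? Along the path the bonds change in one stage.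

One more look at N6 and N4 is due, beyond the saddle point. How wide is the gap between them there, and what is the energy? 50% into the stretch of the path in which the bonds change, the electronic energy at B3LYP-D3(BJ)/def2-SVP in the gas phase stands at 11.3 kcal/mol above the minimum at the reactant end of the path; N6-N4 is 1.99 Å long (bond order 0.53). The point at 50% of that stretch is not the path's end: its energy stands 29.3 kcal/mol above the minimum at the product end of the path. The step has a reaction energy in electronic energy between the minima at the two ends of the path at B3LYP-D3(BJ)/def2-SVP in the gas phase that comes to -18.0 kcal/mol.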